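In `CC(=O)[CH:2]=[N+:3]=[N-:4].C[C:9](C=O)=[CH2:8]>>CC(=O)[C@@H:2]1[N:3]=[N:4][CH2:8][C@:9]1(C)C=O`, an acetyl group sits on C2, next to the diazo nitrogens N3 and N4, and a methyl group and a formyl group share C9, the substituted end of the alkene.

The step drawn here, read from left to right, is a 1,3-dipolar cycloaddition of a diazo compound to an alkene.

What does each side hold? On the left stand two molecules: a ketone with the diazo unit on C2, and an aldehyde whose formyl carbon is attached to the alkene carbon C9. On the right stands one molecule, a ring compound bearing the ketone and the aldehyde groups.

Where are the formal charges? In the diazo compound, N3 bears a positive formal charge and N4 a negative one. The product has no formal charge on any atom.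

Which bonds are new? Two bonds form, C2-C9 and N4-C8. The new bond C2-C9 joins the carbon with the acetyl group to the carbon with the methyl and formyl groups. The new bond N4-C8 joins the terminal nitrogen to the methylene end of the alkene.

Which bonds are gone? As drawn, no bond breaks outright. C2-N3 drops to a single bond, and C9-C8 drops to a single bond.

What does the product contain that neither reactant has? It has a ring of five atoms: C2, N3, N4, C8 and C9. As drawn, C2 and C9 are stereocentres with a defined configuration, and C9 bears no hydrogen.

In this class two molecules become one; the level is B3LYP-D3(BJ)/def2-SVP in the gas phase, for geometries and harmonic frequencies too; each reaction energy is the difference between the separate, relaxed molecules of the two sides: what the product side has, less what the reactant side has; each species counts as an ideal gas at 1 atm, 298.15 K. For this step the calculation gives a reaction energy of -19.7 kcal/mol in electronic energy and of -1.9 kcal/mol in free energy: its correction is +17.8 kcal/mol. By itself the entropy term is +14.8 kcal/mol: of two molecules' translation and rotation only one molecule's is left in the product; the remaining +3.0 kcal/mol of the correction comes from zero-point energy and thermal enthalpy. For the 22,021 computed steps of whatever class in which two molecules become one, the largest with 28 non-hydrogen atoms, the corrections have their median at +18.1 kcal/mol; +16.1 kcal/mol to +19.7 kcal/mol holds four in five; without a class to go by, the estimate is the electronic reaction energy plus 18.1 kcal/mol, give or take 2.0 kcal/mol. That count is mostly of cycloadditions, though, and a whole class of any kind can lie outside its margin, often at about 15 kcal/mol. +18.4 kcal/mol is the median correction of 719 counted steps of this one class; four in five of them lie from +17.2 kcal/mol to +19.5 kcal/mol; this step lies inside that range. The finer rule puts the reaction energy in free energy of a further step of the class at its electronic reaction energy plus 18.4 kcal/mol, margin 1.2 kcal/mol (how far that range reaches from its median); such a margin covers the correction alone and says nothing of how accurate either reaction energy is. Worked on this step, the rule by the count of molecules gives -1.6 kcal/mol; computed: -1.9 kcal/mol; 0.3 kcal/mol apart, inside the count's margin of 2.0 kcal/mol. The class's rule yields -19.7 kcal/mol plus 18.4 kcal/mol, that is -1.3 kcal/mol, and leaves 0.6 kcal/mol to the computed -1.9 kcal/mol: inside the class's margin of 1.2 kcal/mol; the nearer estimate is the coarser one.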